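Two bonds have to be made and one broken in `CCOC(=O)C[C:4]#[CH:8].C[S:1][OH:3]>>CCOC(=O)C[C:4](=[CH2:8])[S@:1](C)=[O:3]`: C8-H3 and C4-S1 form, and O3-H3 breaks. As drawn, from left to right, this step is a syn addition of a sulfenic acid to an alkyne over five centres, giving the vinyl sulfoxide.

Take the partners one at a time. The alkyne `[CH:8]#[C:4]CC(=O)OCC` is a terminal one: C8 carries its own hydrogen, and C4 carries a methylene group that leads on to the ethyl ester. The sulfenic acid `C[S:1][OH:3]` has a methyl group on S1, S1 joined to O3, and O3 carrying H3. In the vinyl sulfoxide `[CH2:8]=[C:4](CC(=O)OCC)[S@:1](C)=[O:3]`, the former H3 is bonded to C8, which is now a methylene end with two hydrogens. S1 is bonded to C4 and keeps its methyl group and O3. H3 and S1 both come from the sulfenic acid, and they land on the two neighbouring carbons of the alkyne. As drawn, C8-C4 is a triple bond on the left and a double bond on the right, and S1-O3 goes from a single bond to a double bond. Those five atoms, C8, C4, S1, O3 and H3, are the ones to watch; the ethyl ester end is untouched as drawn.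

For the numbers that follow, unless something else is named, an energy here is an electronic energy at B3LYP-D3(BJ)/def2-SVP in the gas phase and a barrier is counted from the complex of the two partners. By bond order is meant the Wiberg bond order in the IAO basis, by charge the IAO charge.

The three bonds to watch are C8-H3, C4-S1 and O3-H3, and at 4% of the stretch of the path in which the bonds change, the electronic energy at B3LYP-D3(BJ)/def2-SVP in the gas phase is 6.3 kcal/mol above the complex of the two partners, with C8-H3 at 1.88 Å (bond order 0.07), C4-S1 at 2.78 Å (0.07), O3-H3 at 0.99 Å (0.79).

How high is the top of the climb? In the calculation it stands at a 14.7 kcal/mol barrier above the complex of the two partners, in electronic energy at B3LYP-D3(BJ)/def2-SVP in the gas phase. Beside that comes an 18.1 kcal/mol barrier above the complex of the two partners, in electronic energy at ωB97M-V/def2-TZVP//B3LYP-D3(BJ)/def2-SVP in the gas phase.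

Where does the transition state lie? The transition state comes at 49% of the stretch of the path in which the bonds change. And what state are C8-H3, C4-S1 and O3-H3 in there? At 49% of the stretch of the path in which the bonds change, the electronic energy at B3LYP-D3(BJ)/def2-SVP in the gas phase is 14.7 kcal/mol above the complex of the two partners, with C8-H3 at 1.47 Å (bond order 0.35), C4-S1 at 2.38 Å (0.38), O3-H3 at 1.14 Å (0.53). How far along is the transition state in terms of bond change? The three forming and breaking bonds have made 39% of their change in bond order at the transition state, on average: by that measure (under 40% early, over 60% late) it is early; where it lies on the way, in per cent of the stretch, is another measure.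

H3 is the atom that changes partners, leaving O3 for C8. Do O3-H3 and C8-H3 change together or one after the other? Along the path O3-H3 and C8-H3 change together. At the transition state, O3-H3 and C8-H3 are about equally far along at the transition state. Along the path the bonds change in one stage.

Past the top, look again at C8-H3, C4-S1 and O3-H3: at 77% of the stretch of the path in which the bonds change, the electronic energy at B3LYP-D3(BJ)/def2-SVP in the gas phase is 2.0 kcal/mol below the complex of the two partners, with C8-H3 at 1.12 Å (bond order 0.83), C4-S1 at 2.19 Å (0.66), O3-H3 at 1.73 Å (0.10). The point at 77% of that stretch is not the path's end: its energy stands 16.2 kcal/mol above the minimum at the product end of the path. Overall the step has a -18.2 kcal/mol reaction energy between the minima at the two ends of the path, in electronic energy at B3LYP-D3(BJ)/def2-SVP in the gas phase. The def2-SVP basis is too small for the bonds of oxidised sulfur. This step's reaction energy is better taken from ωB97M-V/def2-TZVP, which on the same geometries gives -25.3 kcal/mol.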